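`C=CC[N:4]=[N+:6]=[N-:9].Clc1ccc([C:2]#[CH:8])cc1`

Start with the drawing. The allyl group sits on N4, the end of the azide chain N4, N6, N9, and N9 at the far end carries no substituent. On the alkyne, C2 bears the aryl ring with its para chlorine, and C8 is the terminal carbon with its hydrogen. The whole step: `C=CC[N:4]=[N+:6]=[N-:9].Clc1ccc([C:2]#[CH:8])cc1>>C=CC[n:4]1[n:6][n:9][c:2](-c2ccc(Cl)cc2)[cH:8]1`. N4-C8 forms and N9-C2 forms. The product ring has five atoms, three nitrogens and two carbons, with the aryl ring on C2 and the allyl group on N4. The step drawn here, read from left to right, is a 1,3-dipolar cycloaddition of an azide to an alkyne.

What would one guess from these structures alone? The forecaster reasoned that an uncatalysed addition like this should be slow and should need heating. It expected the conjugating aryl group on C2 and the para chlorine to help a little. The forecaster thought the allyl group on N4 a spectator. For the energy of the whole step, the forecaster reasoned that two pi bonds would give way to two sigma bonds in a new ring, and it expected aryl conjugation in that ring to keep the release of energy up.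

Now the climb, and first a note to self on conventions: unless something else is named, an energy here is an electronic energy at ωB97M-V/def2-TZVP on geometries from B3LYP-D3(BJ)/def2-SVP in the gas phase and a barrier is counted from the separated molecules. The saddle point then stands at a barrier of 20.0 kcal/mol in electronic energy above the separated molecules at ωB97M-V/def2-TZVP//B3LYP-D3(BJ)/def2-SVP in the gas phase. On this height, the blind forecast of 24.0 kcal/mol for the barrier in electronic energy above the separated molecules at ωB97M-V/def2-TZVP//B3LYP-D3(BJ)/def2-SVP in the gas phase proved 4.0 kcal/mol too high.

Next question: counted from where? The two partners can also sit together in a complex, and that minimum at the reactant end of the path is a starting point of its own. From there the climb comes to a barrier of 23.6 kcal/mol in electronic energy above the complex of the two partners at ωB97M-V/def2-TZVP//B3LYP-D3(BJ)/def2-SVP in the gas phase. Counted from the complex of the two partners the barrier in electronic energy at B3LYP-D3(BJ)/def2-SVP in the gas phase is 5.5 kcal/mol higher than counted from the separated molecules. The depth of the complex is no sharp number here: in a double-zeta basis close partners borrow each other's basis functions, and that lowers both the complex and the transition state by a few kcal/mol against the separated molecules.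

So much for the zero; now keep the geometries and swap the level. On the geometries optimised at B3LYP-D3(BJ)/def2-SVP, the saddle point's and those of the minima on both sides, the barrier in electronic energy above the separated molecules in the gas phase comes to 14.1 kcal/mol at B3LYP-D3(BJ)/def2-SVP, 13.3 kcal/mol at B3LYP-D3(BJ)/6-31G(d), 18.0 kcal/mol at ωB97X-D/def2-SVP, 22.4 kcal/mol at ωB97X-D/def2-TZVP and 20.0 kcal/mol at ωB97M-V/def2-TZVP. Taking the shifts one at a time, against the level of the geometries, in electronic energy in the gas phase, the change from B3LYP-D3(BJ)/def2-SVP to B3LYP-D3(BJ)/6-31G(d)//B3LYP-D3(BJ)/def2-SVP moves the barrier, counted from the separated molecules, by 0.8 kcal/mol: the two values count as about the same. The second shift: in electronic energy in the gas phase, the change from B3LYP-D3(BJ)/def2-SVP to ωB97X-D/def2-SVP//B3LYP-D3(BJ)/def2-SVP raises the barrier, counted from the separated molecules, by 3.9 kcal/mol. And the third: in electronic energy in the gas phase, the change from B3LYP-D3(BJ)/def2-SVP to ωB97X-D/def2-TZVP//B3LYP-D3(BJ)/def2-SVP raises the barrier, counted from the separated molecules, by 8.3 kcal/mol.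

Continuum solvent comes last on my list. The barrier, counted from the separated molecules, rises by 1.6 kcal/mol on the way from the gas phase into a conductor-like polarizable continuum model of acetonitrile, at B3LYP-D3(BJ)/def2-SVP, in electronic energy. With the second model for that solvent, the barrier, counted from the separated molecules, moves by 0.2 kcal/mol on the way from the gas phase into the SMD (solvation model based on density) continuum model of acetonitrile, at B3LYP-D3(BJ)/def2-SVP, in electronic energy: the two values count as about the same. The other solvent is quick to note: the barrier, counted from the separated molecules, moves by 0.5 kcal/mol on the way from the gas phase into the SMD (solvation model based on density) continuum model of toluene, at B3LYP-D3(BJ)/def2-SVP, in electronic energy: the two values count as about the same.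

Where does the step lead? The path ends with a reaction energy that comes to -72.3 kcal/mol in electronic energy between the minima at the two ends of the path at ωB97M-V/def2-TZVP//B3LYP-D3(BJ)/def2-SVP in the gas phase. The geometry level shows a reaction energy that comes to -70.6 kcal/mol in electronic energy between the minima at the two ends of the path at B3LYP-D3(BJ)/def2-SVP in the gas phase. The separate molecules yield a reaction energy that comes to -75.9 kcal/mol in electronic energy between the separate, relaxed molecules of the two sides at ωB97M-V/def2-TZVP//B3LYP-D3(BJ)/def2-SVP in the gas phase. On this end of the path, the blind forecast of -57.0 kcal/mol for the reaction energy in electronic energy between the separate, relaxed molecules of the two sides at ωB97M-V/def2-TZVP//B3LYP-D3(BJ)/def2-SVP in the gas phase proved 18.9 kcal/mol too high.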